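A: How high is the barrier of this step, when each account of it quotes a different number?

B: Start from the bonds in `C[C:8](CC(F)(F)F)=[O+:7][BH3-:3]>>C[C@@H:8](CC(F)(F)F)[O:7][BH2:3]`: H3-C8 forms, B3-H3 breaks, and C8-O7 drops to a single bond. As drawn, from left to right, this step is a hydride shift from boron to carbon in the Lewis adduct of a borane and a carbonyl compound. Read the drawing once again: H3 begins on boron and ends on C8, which also carries a methyl group and a methylene group bearing the trifluoromethyl group. So one saddle point lies between these two structures. How high is it? In which kind of energy do we count, and from which starting point?

Let us fix a convention. What follows is electronic energy at ωB97M-V/def2-TZVP on geometries from B3LYP-D3(BJ)/def2-SVP in the gas phase wherever nothing else is named, with each barrier counted from the reactant at its lowest located minimum. On that footing the calculation gives a 14.7 kcal/mol barrier in electronic energy above the reactant at its lowest located minimum at ωB97M-V/def2-TZVP//B3LYP-D3(BJ)/def2-SVP in the gas phase.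

Now walk through the kinds of energy, one at a time. Zero-point energy is the next kind, and the same saddle point then has a 13.6 kcal/mol barrier in electronic energy with zero-point energy above the reactant at its lowest located minimum at ωB97M-V/def2-TZVP//B3LYP-D3(BJ)/def2-SVP in the gas phase. Seen as a shift, going from electronic energy to electronic energy with zero-point energy at B3LYP-D3(BJ)/def2-SVP in the gas phase lowers the barrier, counted from the reactant at its lowest located minimum, by 1.1 kcal/mol. What about enthalpy? Here the calculation reports a 13.6 kcal/mol barrier in enthalpy above the reactant at its lowest located minimum at ωB97M-V/def2-TZVP//B3LYP-D3(BJ)/def2-SVP in the gas phase. Free energy comes next, and the harmonic treatment yields a 13.0 kcal/mol barrier in free energy (harmonic, 1 atm) above the reactant at its lowest located minimum at ωB97M-V/def2-TZVP//B3LYP-D3(BJ)/def2-SVP in the gas phase. As a shift, going from electronic energy to free energy (harmonic, 1 atm) at B3LYP-D3(BJ)/def2-SVP in the gas phase lowers the barrier, counted from the reactant at its lowest located minimum, by 1.7 kcal/mol.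

The soft vibrations can be handled another way. The treatment of low modes after Grimme places each vibration's entropy between that of a harmonic oscillator and that of a free rotor, the softer the vibration the closer to the rotor, while zero-point energy and enthalpy stay harmonic. With that treatment the saddle point has a 13.4 kcal/mol barrier in free energy (low modes after Grimme, 1 atm) above the reactant at its lowest located minimum at ωB97M-V/def2-TZVP//B3LYP-D3(BJ)/def2-SVP in the gas phase.

What remains among the kinds is the standard state. The harmonic treatment now comes to a 13.0 kcal/mol barrier in free energy (harmonic, 1 M) above the reactant at its lowest located minimum at ωB97M-V/def2-TZVP//B3LYP-D3(BJ)/def2-SVP in the gas phase. The Grimme treatment comes to a 13.4 kcal/mol barrier in free energy (low modes after Grimme, 1 M) above the reactant at its lowest located minimum at ωB97M-V/def2-TZVP//B3LYP-D3(BJ)/def2-SVP in the gas phase.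

Then there is the question of where the count begins. Every figure so far starts from the reactant at its lowest located minimum. The minimum at the reactant end of the path is a starting point of its own, and from it the calculation finds a 14.7 kcal/mol barrier in electronic energy above the minimum at the reactant end of the path at ωB97M-V/def2-TZVP//B3LYP-D3(BJ)/def2-SVP in the gas phase.

And where does the step lead? The path has a reaction energy of -34.9 kcal/mol in electronic energy between the minima at the two ends of the path at B3LYP-D3(BJ)/def2-SVP in the gas phase. It also has a reaction energy of -35.6 kcal/mol in electronic energy between the minima at the two ends of the path at ωB97M-V/def2-TZVP//B3LYP-D3(BJ)/def2-SVP in the gas phase.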